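In `C=C/[CH:7]=[N+:9](/C)[O-:1].CC[C:8](C)=[CH2:5]>>C=C[C@H:7]1[N:9](C)[O:1][CH2:5][C@@:8]1(C)CC` the nitrone carbon C7 carries a vinyl group and the nitrogen N9 carries a methyl group, while the alkene carbon C8 carries a methyl and an ethyl group and C5 is a bare methylene end. Two bonds form, C7-C8 and O1-C5, so a ring of five atoms closes. In the same step C7-N9 drops to a single bond and C8-C5 drops to a single bond. The second member, `C=C/[CH:7]=[N+:9](/C)[O-:1].COC[C:8](C)=[CH2:5]>>C=C[C@@H:7]1[N:9](C)[O:1][CH2:5][C@:8]1(C)COC`, differs in one group: methoxymethyl stands on C8 in place of ethyl. The varied group sits on an atom that gains a bond, and its oxygen is one carbon away from C8.

The forecaster reasoned that the ether oxygen would draw electron density from C8 through one methylene and would lower the alkene's occupied orbital a little. It reasoned that a slightly electron-poorer alkene should react a little more slowly with this vinyl-conjugated nitrone. The forecaster expected a weak stabilising contact of the ether oxygen to cancel that penalty roughly. The forecaster concluded that the two barriers would be about the same and that the methoxymethyl barrier would be very slightly lower.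

What follows is electronic energy at ωB97M-V/def2-TZVP on geometries from B3LYP-D3(BJ)/def2-SVP in the gas phase, with each barrier counted from the separated molecules, wherever nothing else is named. The blind forecast that the two barriers would come out about the same does not hold: the barrier in electronic energy above the separated molecules at ωB97M-V/def2-TZVP//B3LYP-D3(BJ)/def2-SVP in the gas phase for the ethyl member, 21.6 kcal/mol, is higher than that for the methoxymethyl member, 19.5 kcal/mol. In the calculation, the barrier in electronic energy above the separated molecules at ωB97M-V/def2-TZVP//B3LYP-D3(BJ)/def2-SVP in the gas phase of the methoxymethyl member lies 2.1 kcal/mol below that of the ethyl member. On that gap, the blind forecast of 0.4 kcal/mol for the gap between the two barriers in electronic energy above the separated molecules at ωB97M-V/def2-TZVP//B3LYP-D3(BJ)/def2-SVP in the gas phase came out 1.7 kcal/mol too small.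

The bond to ask about next is C7-C8, at the carbon that carries the varied group, and then O1-C5. Bond orders are Wiberg bond orders in the IAO basis, at B3LYP-D3(BJ)/def2-SVP. The two members are about the same in the C7-C8 distance, the O1-C5 distance, the share of its change in bond order that C7-C8 has made and the share of its change in bond order that O1-C5 has made, all at the transition state. At the transition state of the ethyl member, O1-C5 and C7-C8 are about equally far along, and at the transition state of the methoxymethyl member, O1-C5 and C7-C8 are about equally far along. Along the path, the transition state is central in both members. At the product end of the path, the reaction energy in electronic energy between the separate, relaxed molecules of the two sides at ωB97M-V/def2-TZVP//B3LYP-D3(BJ)/def2-SVP in the gas phase for the ethyl member, -25.9 kcal/mol, is higher than that for the methoxymethyl member, -28.2 kcal/mol. For comparison, the barrier in electronic energy above the separated molecules at B3LYP-D3(BJ)/def2-SVP in the gas phase for the methoxymethyl member, 15.0 kcal/mol, is lower than that for the ethyl member, 16.9 kcal/mol.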